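Both paths start from the same two molecules, and both end in a ring of five atoms, built from the three-atom chain of one molecule and the two alkyne carbons of the other. The chain is `[CH:2]#[N+:6][CH2-:9]`. In it, C2 carries one hydrogen and is triply bonded to N6, N6 bears a formal positive charge, and C9 is a methylene carbon with a formal negative charge. The other molecule is `Fc1c(F)c(F)c([C:8]#[CH:5])c(F)c1F`, a terminal alkyne: C5 carries a hydrogen and C8 carries the pentafluorophenyl group, a six-membered ring with five fluorine atoms. C2 and C9 are the two ends of the chain, while C5 and C8 are the two ends of the triple bond. Closing a ring takes two new carbon-carbon bonds, each joining one chain end to one alkyne carbon. Four such atoms can be paired in two ways, and each pairing is one path.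

Path 2 is drawn as `[CH:2]#[N+:6][CH2-:9].Fc1c(F)c(F)c([C:8]#[CH:5])c(F)c1F>>Fc1c(F)c(F)c([C:8]2=[CH:5][CH2:9][N:6]=[CH:2]2)c(F)c1F`. Here C2-C8 and C9-C5 form in the same step. Going round the new ring, the atoms stand in the sequence C8, C5, C9, N6, C2. The pentafluorophenyl group stays on C8, which now has C2 as its ring neighbour, and C9 lies between C5 and N6. Path 1 is drawn as `[CH:2]#[N+:6][CH2-:9].Fc1c(F)c(F)c([C:8]#[CH:5])c(F)c1F>>Fc1c(F)c(F)c([C:8]2=[CH:5][CH:2]=[N:6][CH2:9]2)c(F)c1F`. Here C2-C5 and C9-C8 form in the same step, and the ring runs C8, C5, C2, N6, C9. C8 again keeps the pentafluorophenyl group, but its ring neighbour is now C9.

The two products are isomers. Each has one carbon-carbon double bond and one carbon-nitrogen double bond in the ring, and each has a methylene carbon at C9. The formal charges of the chain are gone from both drawings, and the sequence C2, N6, C9 remains intact on both paths. As drawn, no bond breaks on either path.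

Three questions are open. How far have the new bonds come at each transition state? How high is each barrier above the separated molecules? How do the two isomeric rings compare in energy?

The progress of a bond is read from its bond order, and the bond orders are of Wiberg's kind, in the IAO basis, at B3LYP-D3(BJ)/def2-SVP. On path 2 the two molecules meet through C2-C8 and C9-C5. C2-C8 has covered 17% of the way to its product bond order at the transition state of path 2, and C9-C5 has covered 22% of the way to its product bond order. On path 1 the same question goes to C2-C5 and C9-C8. C2-C5 has covered 22% of the way to its product bond order at the transition state of path 1, and C9-C8 has covered 16% of the way to its product bond order.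

Next comes the height of each saddle point. For the heights, what follows is electronic energy at ωB97M-V/def2-TZVP on geometries from B3LYP-D3(BJ)/def2-SVP in the gas phase wherever nothing else is named, with each barrier counted from the separated molecules. In the calculation, the barrier in electronic energy above the separated molecules at ωB97M-V/def2-TZVP//B3LYP-D3(BJ)/def2-SVP in the gas phase on path 2, 6.7 kcal/mol, and that on path 1, 6.6 kcal/mol, are about the same. Set side by side, the barrier in electronic energy above the separated molecules at ωB97M-V/def2-TZVP//B3LYP-D3(BJ)/def2-SVP in the gas phase of path 1 and that of path 2 lie 0.1 kcal/mol apart, which counts as about the same. On these barriers, path 1 and path 2 lie too close to name a winner.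

What can be said of the two transition states as structures? Their forming bonds are different pairs: C8 meets C2 on path 2 and C9 on path 1, and C5 meets C9 on path 2 and C2 on path 1. In the measures of progress, the two paths are about the same in the mean share of their change in bond order that the two forming bonds have made and the synchronicity, all at the transition state. As for their place along the reaction coordinate, the transition state is early in both paths.

The third question concerns the two rings. Over the whole reaction, the reaction energy in electronic energy between the separate, relaxed molecules of the two sides at ωB97M-V/def2-TZVP//B3LYP-D3(BJ)/def2-SVP in the gas phase on path 2, -96.6 kcal/mol, and that on path 1, -97.2 kcal/mol, are about the same. The two barriers also have a second reading: the barrier in electronic energy above the separated molecules at B3LYP-D3(BJ)/def2-SVP in the gas phase on path 2, 4.2 kcal/mol, and that on path 1, 3.3 kcal/mol, are about the same.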